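The first reaction is `C/[C:12]([OH:7])=[C:11](\O)[C:9](N)=O>>C[C:12]#[C:11]O.N[C:9](=O)[OH:7]`, and the second reaction is `C[C@H](C#N)C[CH2:1][OH:6]>>C[C@H](C#N)C[CH:1]=[O:6].[H][H]`.

The first reaction starts from an enediol that carries an amide group. Its carbon-carbon double bond joins C12 to C11. C12 bears a methyl group and a hydroxyl group whose oxygen is O7. C11 bears a second hydroxyl group, drawn without a label, and C9, the carbonyl carbon of the primary amide group, which also holds the amino nitrogen and the carbonyl oxygen.

Four bonds change. The bond C12-O7 breaks, and O7 with its hydrogen passes over to the amide carbon: C9-O7 forms. In the same step C11-C9 breaks, which parts the amide carbon from the chain. The bond C11-C12 rises to a triple bond. The other hydrogens stay where they are drawn, on the methyl group, on the amino nitrogen and on the unlabelled hydroxyl oxygen.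

The right side of the drawing holds what the left side lacks. A carbon-carbon triple bond now joins C12 and C11, with the methyl group on C12 and the unlabelled hydroxyl group on C11. Beside it stands carbamic acid, in which C9 holds the amino nitrogen, the carbonyl oxygen and O7. The reacting atoms C9, O7, C12 and C11 form a ring of four atoms at the transition state.

All barriers here stand at ωB97M-V/def2-TZVP on geometries from B3LYP-D3(BJ)/def2-SVP in the gas phase; each barrier is counted from the minimum at the reactant end of the path. Temperature 298.15 K; zero-point and thermal terms from a frequency calculation at B3LYP-D3(BJ)/def2-SVP.

The barrier of the first reaction, kind by kind, in kcal/mol: 90.3 (electronic energy), 86.8 (with zero-point energy), 87.1 (enthalpy), 86.6 (free energy, harmonic, 1 atm), 86.7 (free energy, low modes after Grimme, 1 M).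

The second reaction starts from a primary alcohol with a cyano group on the same chain. C1 is the carbon of the alcohol end: it bears O6, a hydrogen named H1 and a further hydrogen without a label, and it is linked through a methylene group to a stereocentre that holds a methyl group and the cyano group. O6 carries H6.

The changes all sit at the alcohol end. The bond C1-H1 breaks and the bond O6-H6 breaks. The two hydrogens meet: H1-H6 forms, and dihydrogen stands on the right side of the drawing. The bond C1-O6 rises to a double bond.

On the right side C1 is the carbon of an aldehyde group and keeps its unnamed hydrogen. The methylene group, the stereocentre, the methyl group and the cyano group are drawn unchanged, with their hydrogens in place. The reacting atoms C1, O6, H6 and H1 form a ring of four atoms at the transition state.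

From electronic energy to free energy, the second reaction's barrier in kcal/mol reads 90.2 (electronic energy), 84.5 (zero-point energy added), 84.2 (enthalpy), 84.8 (free energy, harmonic, 1 atm), 84.7 (free energy, low modes after Grimme, 1 M).

From 1 atm to 1 M neither free-energy barrier moves: in each reaction one species becomes one saddle point. What is left of the last step once the standard state is set aside, +0.1 in the first reaction and -0.1 kcal/mol in the second, is the low modes' treatment after Grimme.

Both drawings have the same outline. In each, two bonds break and one bond forms, the new bond joins the two atoms that leave, and the two atoms they leave behind end with one bond more between them. The atoms differ. In the first reaction a carbon and an oxygen meet, and the pair left behind is two carbons. In the second reaction two hydrogens meet, and the pair left behind is a carbon and an oxygen. The groups that stand by differ too: a methyl group, a hydroxyl group and an amino nitrogen in the first reaction, a methyl group, a methylene group, a cyano group and a stereocentre in the second.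

Placed side by side, one or more of the bonds that form or break in the second reaction end at a hydrogen atom, in the first reaction none does; both start from one molecule and end as more than one; the two are paired because their electronic barriers lie within 5.0 kcal/mol, their heavy atoms within three, they share no molecule and are not of one class.

The two barriers, within 1.0 kcal/mol of each other in electronic energy, lie 2.0 kcal/mol apart in free energy (low modes after Grimme, 1 M), the first reaction's the higher. Zero-point energy gives +2.2, the step to enthalpy +0.6, the step to free energy -1.1 and the last step +0.2 kcal/mol to the first reaction's barrier less the second's: in sum +1.9 kcal/mol, from +0.1 kcal/mol in electronic energy to +2.0 kcal/mol in free energy (low modes after Grimme, 1 M); a plus raises the first reaction's barrier against the second's. No other step moves the gap as far as zero-point energy does; among pairs of this kind (a hydrogen at the changing bonds in one reaction alone; both from one molecule to more than one) chosen as this one is, computed alike, in which one step leads at all, it is that step in 81 of every 100; the parts of zero-point energy and of the step to free energy have opposite signs. Adding zero-point energy moves the second reaction's barrier by -5.7 and the first reaction's by -3.5 kcal/mol: the second reaction's step is the lower.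

In the alcohol of the second reaction, the bond C1-H1 sits at the end of the carbon chain, on the carbon that carries O6.

The drawings show seven bonds to hydrogen at the start of the first reaction and nine at the start of the second. Above 2,500 cm-1 the first reaction has seven modes in the reactant and seven at the saddle point, the second nine and seven; in both the first count equals the number of bonds to hydrogen atoms; in the second reaction two bonds to hydrogen break, C1-H1 and O6-H6, and two such modes are missing at the saddle point; in the first reaction none breaks and none is missing. The first reaction's zero-point step has 0.0 from the modes above 2,500 cm-1 and -3.5 kcal/mol from all other modes together, the second's -10.0 and +4.3 kcal/mol: the part of the modes above 2,500 cm-1 is the lower in the second reaction.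

In this pair, as in 82 of 100 of its kind, the lower zero-point step is that of the reaction with a hydrogen among the atoms whose bonds form or break; here every pair of the kind is counted, whichever step leads, and only the two zero-point steps are compared. The modes above 2,500 cm-1 are the stretches of the bonds to hydrogen; in the second reaction the two bonds to hydrogen that break have no such stretch at the saddle point, and these stretches' zero-point energy comes off the barrier; all other modes together close again 7.8 kcal/mol of the gap of 10.0 kcal/mol that the modes above 2,500 cm-1 put between the two zero-point steps.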